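`NC(=O)[C:3](/[CH:6]=[CH:2]/CCCC[CH:4]=[CH2:5])=[CH2:8]`

An amide group with an unsubstituted nitrogen sits on C3 in `NC(=O)[C:3](/[CH:6]=[CH:2]/CCCC[CH:4]=[CH2:5])=[CH2:8]>>NC(=O)[C:3]1=[CH:6][C@@H:2]2CCCC[C@H:4]2[CH2:5][CH2:8]1`. As drawn, from left to right, this step is an intramolecular Diels-Alder reaction. The starting material, `[CH2:5]=[CH:4]CCCC/[CH:2]=[CH:6]/[C:3](=[CH2:8])C(N)=O`, is an open-chain amide. Its diene runs from the methylene end C8 through C3 and C6 to C2, with double bonds at C3-C8 and C2-C6. C6 carries one hydrogen, and C2 carries one hydrogen and a tether of four methylene groups. That tether ends at C4, which is double-bonded to the methylene end C5, giving a terminal alkene at the far end of the chain. The product, `NC(=O)[C:3]1=[CH:6][C@@H:2]2CCCC[C@H:4]2[CH2:5][CH2:8]1`, has two six-membered carbon rings that share one bond, and its amide stands on a ring alkene. Two bonds form, C2-C4 and C8-C5, and C2-C4 is the shared bond. C3-C8 drops to a single bond, C2-C6 drops to a single bond, C4-C5 drops to a single bond, and C6-C3 rises to a double bond. C2 and C4 are the ring-fusion carbons, each with one hydrogen, and both are drawn as stereocentres. C5 and C8 are now neighbouring ring methylene groups. All energies are electronic energies in the gas phase; both levels are run on one set of geometries, from B3LYP-D3(BJ)/def2-SVP; a reaction energy is the difference between the reactant and the product, each at its lowest located minimum. At B3LYP-D3(BJ)/def2-SVP this step's reaction energy is -45.4 kcal/mol; at B3LYP-D3(BJ)/def2-TZVP it is -38.1 kcal/mol, a shift of +7.3 kcal/mol. Within the class, over 360 counted steps, the shift has a median of +6.1 kcal/mol, eight of ten from +5.0 kcal/mol to +7.9 kcal/mol; this step, one of those counted, lies inside that span. For a further step in this class, add 6.1 kcal/mol to its reaction energy at B3LYP-D3(BJ)/def2-SVP to estimate the one at B3LYP-D3(BJ)/def2-TZVP, give or take 1.8 kcal/mol, as far as that span reaches from the median; the margin tells how well the one level can stand in for the other in this class, not how accurate either is. This step by the rule: -45.4 kcal/mol plus 6.1 kcal/mol comes to -39.3 kcal/mol, where B3LYP-D3(BJ)/def2-TZVP gives -38.1 kcal/mol, 1.2 kcal/mol away, inside the margin. On the same geometries the more reliable ωB97M-V/def2-TZVP gives this step a reaction energy of -46.9 kcal/mol.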